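`CC(=O)O[C:8]1=[C:7](C)[N:5](C)[C:10](=[O:6])[C:4]1=[O:1]`

C8 carries an acetoxy group through its ester oxygen, C7 and N5 each carry a methyl group, and the adjacent ring atoms C10 and C4 each carry a carbonyl oxygen, O6 and O1. These five atoms, C4, C8, C7, N5 and C10, make up the five-membered ring of the reactant `CC(=O)O[C:8]1=[C:7](C)[N:5](C)[C:10](=[O:6])[C:4]1=[O:1]`, with a double bond between C7 and C8. C10 stands between the nitrogen and the second carbonyl carbon. Two bonds break, N5-C10 and C10-C4, and C10 leaves with O6 as carbon monoxide, `[C-]#[O+]`. The remaining atoms open into the chain `C/[N:5]=[C:7](\C)[C:8](=[C:4]=[O:1])OC(C)=O`. In that chain N5-C7 rises to a double bond, C8-C7 drops to a single bond and C4-C8 rises to a double bond, while C4 remains doubly bonded to O1; in the carbon monoxide C10-O6 rises to a triple bond.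

The forecaster reasoned that a bond between two carbonyl carbons such as C10-C4 would be weak and easily stretched. The forecaster thought that N5-C10 would resist as an amide bond stabilised by donation from the nitrogen lone pair. From these structures the path should begin with the lengthening of C10-C4 and the carbon monoxide unit pivoting on the nitrogen, and N5-C10 should give way only afterwards. The forecaster concluded that the path would run in two distinguishable stages through one saddle. The forecaster argued that a stable ring and a strong amide bond would be given up for the open chain and free carbon monoxide; it inferred that the transition state should lie late and resemble the opened chain. The forecaster judged that the barrier to losing carbon monoxide from this ring would be within reach of heating.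

For the energies, barriers are counted from the minimum at the reactant end of the path; unless something else is named they are given in electronic energy, in the gas phase, at B3LYP-D3(BJ)/def2-SVP. For the bonds, bond orders are Wiberg bond orders in the IAO basis and charges are IAO charges.

The two ring bonds at C10 are the ones to watch along the path, and at 2% of the stretch of the path in which the bonds change the electronic energy at B3LYP-D3(BJ)/def2-SVP in the gas phase is 8.5 kcal/mol above the minimum at the reactant end of the path, with N5-C10 at 1.41 Å (bond order 1.08), C10-C4 at 1.71 Å (0.78). The next place to look is the summit of the path. The climb to the transition state comes out as a barrier of 51.3 kcal/mol in electronic energy above the minimum at the reactant end of the path at B3LYP-D3(BJ)/def2-SVP in the gas phase. A second estimate of that climb is a barrier of 48.4 kcal/mol in electronic energy above the minimum at the reactant end of the path at ωB97M-V/def2-TZVP//B3LYP-D3(BJ)/def2-SVP in the gas phase. The blind forecast of 38.0 kcal/mol for the barrier in electronic energy above the minimum at the reactant end of the path at B3LYP-D3(BJ)/def2-SVP in the gas phase was 13.3 kcal/mol too low.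

Where on the path does this summit stand? The transition state lies at 66% of the stretch of the path in which the bonds change. The blind forecast that the transition state would be late holds: judged by how far the bond changes have come, the transition state is late.

The departing carbon monoxide unit is the thing to inspect at the product end of this stretch, and at 99% of the stretch of the path in which the bonds change the electronic energy at B3LYP-D3(BJ)/def2-SVP in the gas phase is 48.8 kcal/mol above the minimum at the reactant end of the path, with N5-C10 at 2.53 Å (bond order 0.11), C10-C4 at 2.84 Å (0.03).

Do the two ring bonds at C10 change together or one after the other? N5-C10 is half changed at 39% of the stretch of the path in which the bonds change, and C10-C4 is half changed at 42% of that stretch. The blind forecast that C10-C4 would change before N5-C10 along the path stays open: the calculation does not settle it.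

For the profile of the whole path, the forecast that the path would run in two stages does not hold: the path runs in one stage.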